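Look at the step as drawn and ask what sits on the reacting atoms: `CC(=O)N/[C:7](=[CH:8]\CCC[CH:6]=[CH2:1])[CH:4]=[CH2:5]>>CC(=O)N[C:7]1=[CH:4][CH2:5][CH2:1][C@@H:6]2CCC[C@H:8]21`. C7 carries the nitrogen of an acetamido group, and its neighbours are C4 and C8. C8 carries a chain of three methylene groups that runs to C6. C5 and C1 are both bare methylene ends. Which bonds must change? C8-C6 forms and C5-C1 forms. C7-C4 rises to a double bond, while C8-C7, C4-C5 and C6-C1 each drop to a single bond. What do you get? The product as drawn holds a six-membered ring fused to a five-membered ring, and the acetamido group stays on a ring double bond. As drawn, from left to right, this step is an intramolecular Diels-Alder reaction. At the saddle point on this path, the ring fusion is trans.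

What would you expect from these structures alone? The forecaster reasoned that the strong pi donor nitrogen on C7 would raise the diene energy and lower the barrier. It thought the unactivated dienophile would make the pairing only moderately matched. The forecaster argued that the trans approach would force the chain into an awkward arrangement. The forecaster judged that folding the chain and pyramidalising four carbons would make up the cost of the climb. As for the overall energy, the forecaster reasoned that turning two pi bonds into two sigma bonds would release a great deal of energy. It expected the trans-fused bicycle and a loss of donor conjugation to give some of that back, but it was mistaken about that loss, since the nitrogen is still conjugated with a C=C bond in the product.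

So how high is the climb? The level is ωB97M-V/def2-TZVP//B3LYP-D3(BJ)/def2-SVP in the gas phase and the energies are given in electronic energy, unless something else is named; a barrier is counted from the minimum at the reactant end of the path. The calculation gives a 26.5 kcal/mol barrier in electronic energy above the minimum at the reactant end of the path at ωB97M-V/def2-TZVP//B3LYP-D3(BJ)/def2-SVP in the gas phase. The blind forecast of 24.0 kcal/mol for the barrier in electronic energy above the minimum at the reactant end of the path at ωB97M-V/def2-TZVP//B3LYP-D3(BJ)/def2-SVP in the gas phase was 2.5 kcal/mol too low.

Now keep the geometries fixed and change the method. With the saddle point and the minima on both sides kept as optimised at B3LYP-D3(BJ)/def2-SVP, the barrier in electronic energy above the minimum at the reactant end of the path in the gas phase comes to 21.3 kcal/mol at B3LYP-D3(BJ)/def2-SVP, 24.6 kcal/mol at B3LYP/6-31G(d), 21.2 kcal/mol at B3LYP-D3(BJ)/6-31G(d), 20.3 kcal/mol at PBE0-D3(BJ)/def2-TZVP and 26.5 kcal/mol at ωB97M-V/def2-TZVP. How does each compare with the level that gave the geometry? Going from B3LYP-D3(BJ)/def2-SVP to B3LYP/6-31G(d)//B3LYP-D3(BJ)/def2-SVP, in electronic energy in the gas phase, raises the barrier, counted from the minimum at the reactant end of the path, by 3.2 kcal/mol. Then going from B3LYP-D3(BJ)/def2-SVP to B3LYP-D3(BJ)/6-31G(d)//B3LYP-D3(BJ)/def2-SVP, in electronic energy in the gas phase, moves the barrier, counted from the minimum at the reactant end of the path, by 0.2 kcal/mol, which counts as about the same. Next, going from B3LYP-D3(BJ)/def2-SVP to PBE0-D3(BJ)/def2-TZVP//B3LYP-D3(BJ)/def2-SVP, in electronic energy in the gas phase, lowers the barrier, counted from the minimum at the reactant end of the path, by 1.1 kcal/mol.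

Last, you wrap the molecule in a continuum. Going from the gas phase to a conductor-like polarizable continuum model of acetonitrile at B3LYP-D3(BJ)/def2-SVP, in electronic energy, moves the barrier, counted from the minimum at the reactant end of the path, by 0.4 kcal/mol, which counts as about the same. Then going from the gas phase to the SMD (solvation model based on density) continuum model of acetonitrile at B3LYP-D3(BJ)/def2-SVP, in electronic energy, moves the barrier, counted from the minimum at the reactant end of the path, by 0.0 kcal/mol, which counts as about the same. Next, going from the gas phase to a conductor-like polarizable continuum model of toluene at B3LYP-D3(BJ)/def2-SVP, in electronic energy, moves the barrier, counted from the minimum at the reactant end of the path, by 0.2 kcal/mol, which counts as about the same. And finally, going from the gas phase to the SMD (solvation model based on density) continuum model of toluene at B3LYP-D3(BJ)/def2-SVP, in electronic energy, moves the barrier, counted from the minimum at the reactant end of the path, by 0.0 kcal/mol, which counts as about the same.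

Where does the step lead? The path shows a reaction energy of -36.5 kcal/mol in electronic energy between the minima at the two ends of the path at B3LYP-D3(BJ)/def2-SVP in the gas phase. The calculation arrives at a reaction energy of -38.2 kcal/mol in electronic energy between the minima at the two ends of the path at ωB97M-V/def2-TZVP//B3LYP-D3(BJ)/def2-SVP in the gas phase. The blind forecast of -35.0 kcal/mol for the reaction energy in electronic energy between the minima at the two ends of the path at ωB97M-V/def2-TZVP//B3LYP-D3(BJ)/def2-SVP in the gas phase was 3.2 kcal/mol too high.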